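The alkyne `Br[C:3]#[CH:9]` carries a bromine atom on C3 and a hydrogen atom on C9, and these two carbons are its reacting atoms. Its partner, boron tribromide `Br[B:1](Br)[Br:5]`, has three bromine atoms on B1, one of them labelled Br5. The product is the alkene `Br/[C:3](=[CH:9]/[Br:5])[B:1](Br)Br`. As drawn, from left to right, this step is a haloboration of an alkyne, boron and the halogen adding to one side over four centres. The left side of the step holds two molecules and the right side one. In the alkene, C3 bears a bromine atom and the boron centre B1, which has two bromine atoms of its own; C9 bears a hydrogen atom and Br5. The new bonds are C3-B1 and C9-Br5, and the bond that is gone is B1-Br5: Br5 passes from boron to carbon. C3-C9 is a triple bond in the alkyne and a double bond in the alkene. Both levels are run on one set of geometries, from B3LYP-D3(BJ)/def2-SVP; electronic energies in the gas phase are used throughout; by reaction energy is meant the difference between the separate, relaxed molecules of the two sides. From M06-2X/def2-TZVP to ωB97M-V/def2-TZVP this step's reaction energy goes from -25.2 kcal/mol to -26.6 kcal/mol; the shift is -1.4 kcal/mol. In this class, with 62 steps counted, shifts run from -1.7 kcal/mol to -0.5 kcal/mol in eight cases of ten, with a median of -1.2 kcal/mol; among those counted, this step lies inside that span. With a further step of this class in hand, take 1.2 kcal/mol off its reaction energy at M06-2X/def2-TZVP to estimate the one at ωB97M-V/def2-TZVP, usually to within 0.7 kcal/mol, as far as that span reaches from the median; what the margin covers is the shift's spread among the counted steps, not the error of either level. For this step the rule yields -25.2 kcal/mol less 1.2 kcal/mol, that is -26.4 kcal/mol; the value computed at ωB97M-V/def2-TZVP is -26.6 kcal/mol; the difference, 0.2 kcal/mol, is inside the margin.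

How often such an estimate holds was counted on some computed cases of the class; for further cases it may hold less often.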